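The groups at the reacting atoms can be read from the drawn reaction: `C[SiH:2](C)[O:1]/[CH:5]=[CH:7]\[CH:9]=[N:8]\CC#N>>C[SiH:2](C)[N:8](CC#N)/[CH:9]=[CH:7]\[CH:5]=[O:1]`. As drawn, from left to right, this step is a 1,5-shift of a silyl group from oxygen to nitrogen. In the reactant, Si2 carries two methyl groups and one hydrogen, and its remaining bond runs to O1. The reactant is an open-chain silyl enol ether: O1 is also bonded to C5, and C5 is joined by a carbon-carbon double bond to C7. C7 is singly bonded to C9, and C9 is joined to N8 by the double bond of an imine. Each of the three chain carbons C5, C7 and C9 bears one hydrogen. N8 carries a cyanomethyl group, whose methylene carbon is bonded to the cyano carbon. The product is an open-chain enamine with an aldehyde at the far end of the same chain. Its N8 has three single bonds, to Si2, to C9 and to the cyanomethyl group, and its O1 is the carbonyl oxygen on C5, with no bond to silicon. Si2 passes from O1 to N8: N8-Si2 is the new bond, and O1-Si2 is lost. C5-O1 rises to a double bond, and C9-C7 rises to a double bond. C7-C5 drops to a single bond, and N8-C9 drops to a single bond. By reaction energy is meant the difference between the reactant and the product, each at its lowest located minimum; all energies are electronic energies in the gas phase; the two levels differ in how the energy is computed, not in the structures: the geometries are those of B3LYP-D3(BJ)/def2-SVP. This step's reaction energy reads 0.1 kcal/mol at B3LYP-D3(BJ)/def2-SVP and 1.9 kcal/mol at B3LYP-D3(BJ)/def2-TZVP: a shift of +1.8 kcal/mol. In this class, with 38 steps counted, the shift has a median of +1.5 kcal/mol, eight of ten from +1.1 kcal/mol to +2.2 kcal/mol; among those counted, this step lies inside that span. For a further step of this class, add 1.5 kcal/mol to the value at B3LYP-D3(BJ)/def2-SVP, and the result estimates that step's reaction energy at B3LYP-D3(BJ)/def2-TZVP, with a margin of 0.7 kcal/mol, as far as that span reaches from the median; the margin tells how well the one level can stand in for the other in this class, not how accurate either is. This step by the rule: 0.1 kcal/mol plus 1.5 kcal/mol comes to 1.6 kcal/mol, where B3LYP-D3(BJ)/def2-TZVP gives 1.9 kcal/mol, a gap of 0.3 kcal/mol, inside the margin; without the median shift the two values lie 1.8 kcal/mol apart.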